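`COC(=O)[N-:3]/[N+:9](C)=[N:1]/C.C[Se][CH:2]=[CH2:7]>>COC(=O)[N:3]1[N:9](C)[N:1](C)[CH2:7][C@H:2]1[Se]C`

`CC(=O)[N-:3]/[N+:9](C)=[N:1]/C.C[Se][CH:2]=[CH2:7]>>C[Se][C@@H:2]1[N:3](C(C)=O)[N:9](C)[N:1](C)[CH2:7]1`

One class holds both reactions shown: taken from left to right as drawn, either one is a 1,3-dipolar cycloaddition of an azimine to an alkene.

Both reactions use the same alkene, with a methylseleno group on C2 and a methylene end at C7, and the same chain of three nitrogens, N1, N9 and N3, with a methyl group on N1 and another on N9. On the left-hand side of the methoxycarbonyl member and of the acetyl member stand two separate molecules: the alkene and the azimine, drawn with a negative charge on N3 and a positive charge on N9. On the right-hand side of each stands one molecule, a five-membered ring of N3, N9, N1, C7 and C2 with no formal charges. Two bonds form in both members: N1-C7 and N3-C2. Two double bonds are gone: N1-N9 drops to a single bond, and C7-C2 drops to a single bond. The one changed group sits on N3: a methoxycarbonyl group in the methoxycarbonyl member, an acetyl group in the acetyl member. On both sides of each reaction, its carbonyl carbon is bonded directly to N3, an atom whose bonds change. On the right-hand side, that places the group next to C2. The two groups differ one atom further off, where the carbonyl carbon carries a methoxy group in one member and a methyl group in the other.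

Either member's reaction energy is a difference between the separate, relaxed molecules of the two sides: right-hand side less left-hand side; which member has the lower, that is the more negative, reaction energy is said only for differences above 1.0 kcal/mol; in the solvent model no structure is relaxed again: reactants and products stand as optimised in the gas phase; the level B3LYP-D3(BJ)/def2-SVP and electronic energy are common to the four reaction energies. Taken in the gas phase, the reaction energy is -45.8 kcal/mol in the methoxycarbonyl member's case and -44.7 kcal/mol in the acetyl member's: the methoxycarbonyl member is lower in reaction energy by 1.1 kcal/mol. The reaction energies in a conductor-like polarizable continuum model of toluene are -42.5 kcal/mol (the methoxycarbonyl member) and -42.1 kcal/mol (the acetyl member); with a difference of 0.4 kcal/mol no lower member is named. On paper, the acetyl member's reaction forwards and the methoxycarbonyl member's backwards add up to an exchange, whose energy is the acetyl member's reaction energy less the methoxycarbonyl member's. The methoxycarbonyl member's reaction energy shifts by +3.3 kcal/mol between the gas phase and the conductor-like model of toluene; the acetyl member's shifts by +2.6 kcal/mol; the difference reads +1.1 kcal/mol in the gas phase and +0.4 kcal/mol in the conductor-like model of toluene and so changes by 0.7 kcal/mol. From 222 reactions of this class 300 pairs were formed and counted: signs aside, the median is 3.3 kcal/mol for a reaction energy's shift and 0.5 kcal/mol for a difference's change, and 0.9 kcal/mol bounds the change in eight pairs out of ten; ranking is possible in the gas phase for 235 pairs: in the conductor-like model of toluene the ranking comes out the same in 218, opposite in none, too close to call in 17; this pair was itself counted for the class. For a pair of the class that was not counted, the difference in the gas phase serves as the estimate in the conductor-like model of toluene, to within 0.9 kcal/mol eight times out of ten; the lower member stays the lower in 218 of 235 pairs that can be ranked; single reaction energies are shifted at least twice as much, 3.3 kcal/mol against 0.5 kcal/mol in the median; what is measured is the change of medium, not the error of the continuum model. This pair: a change of 0.7 kcal/mol in the difference, within the 0.9 kcal/mol that covers eight pairs in ten; the ranking that can be given in the gas phase, with the methoxycarbonyl member lower, is too close to call in the conductor-like model of toluene.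

How often such an estimate holds was counted on some computed cases of the class; for further cases it may hold less often.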